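`CN1[CH2:5][CH:4]=[C:6](O[Si](C)(C)C)[CH2:3]1`

The five-membered ring of the reactant holds a nitrogen bearing a methyl group, and this nitrogen is bonded to two methylene carbons, C5 and C3. C5 is joined to C4, C3 is joined to C6, and C4 and C6 share the double bond of the ring. C6 also carries the trimethylsilyloxy group. H5 sits on C5 and H3 on C3. The reaction as drawn is `CN1[CH2:5][CH:4]=[C:6](O[Si](C)(C)C)[CH2:3]1>>Cn1[cH:5][cH:4][c:6](O[Si](C)(C)C)[cH:3]1.[H][H]`.

As drawn, from left to right, this step is a loss of dihydrogen from a five-membered ring (a 1,4-elimination across the ring).

Two bonds break, H5-C5 and C3-H3, and one forms, H5-H3. Within the ring, C5-C4 rises to a double bond, C6-C3 rises to a double bond, and C4-C6 drops to a single bond. How high does the saddle point of this step lie above the reactant? What reaction energy belongs to the step, and how far do these numbers differ from level to level?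

The saddle point and the minima on both sides were optimised at B3LYP-D3(BJ)/def2-SVP; each of the other levels is a single point on those optimised structures. The level is B3LYP-D3(BJ)/def2-SVP in the gas phase and the energies are given in electronic energy, unless something else is named; a barrier is counted from the reactant at its lowest located minimum. For the climb to the saddle point, the calculation gives a barrier of 47.5 kcal/mol in electronic energy above the reactant at its lowest located minimum at B3LYP-D3(BJ)/def2-SVP in the gas phase. The step as a whole carries a 9.3 kcal/mol reaction energy in electronic energy between the separate, relaxed molecules of the two sides at B3LYP-D3(BJ)/def2-SVP in the gas phase.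

The single points begin here. The saddle point now carries a barrier of 52.3 kcal/mol in electronic energy above the reactant at its lowest located minimum at M06-2X/6-31G(d)//B3LYP-D3(BJ)/def2-SVP in the gas phase. Beside it stands a 12.8 kcal/mol reaction energy in electronic energy between the separate, relaxed molecules of the two sides at M06-2X/6-31G(d)//B3LYP-D3(BJ)/def2-SVP in the gas phase. As for the shift, set against B3LYP-D3(BJ)/def2-SVP, M06-2X/6-31G(d)//B3LYP-D3(BJ)/def2-SVP raises the barrier, counted from the reactant at its lowest located minimum, by 4.8 kcal/mol, both in electronic energy in the gas phase.

The next single point changes the basis set. The same saddle point here has a barrier of 51.4 kcal/mol in electronic energy above the reactant at its lowest located minimum at M06-2X/6-311+G(d,p)//B3LYP-D3(BJ)/def2-SVP in the gas phase. The step as a whole comes with a 10.9 kcal/mol reaction energy in electronic energy between the separate, relaxed molecules of the two sides at M06-2X/6-311+G(d,p)//B3LYP-D3(BJ)/def2-SVP in the gas phase. The shift is plain: set against B3LYP-D3(BJ)/def2-SVP, M06-2X/6-311+G(d,p)//B3LYP-D3(BJ)/def2-SVP raises the barrier, counted from the reactant at its lowest located minimum, by 3.9 kcal/mol, both in electronic energy in the gas phase.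

The third single point changes the basis set once again. The step has a barrier of 51.0 kcal/mol in electronic energy above the reactant at its lowest located minimum at M06-2X/def2-TZVP//B3LYP-D3(BJ)/def2-SVP in the gas phase. With it goes a 9.2 kcal/mol reaction energy in electronic energy between the separate, relaxed molecules of the two sides at M06-2X/def2-TZVP//B3LYP-D3(BJ)/def2-SVP in the gas phase. For the shift, set against B3LYP-D3(BJ)/def2-SVP, M06-2X/def2-TZVP//B3LYP-D3(BJ)/def2-SVP raises the barrier, counted from the reactant at its lowest located minimum, by 3.5 kcal/mol, both in electronic energy in the gas phase.

Two further single points remain, and both change the functional. The saddle point carries a barrier of 51.8 kcal/mol in electronic energy above the reactant at its lowest located minimum at ωB97X-D/6-311+G(d,p)//B3LYP-D3(BJ)/def2-SVP in the gas phase. Beside it stands a 13.0 kcal/mol reaction energy in electronic energy between the separate, relaxed molecules of the two sides at ωB97X-D/6-311+G(d,p)//B3LYP-D3(BJ)/def2-SVP in the gas phase. Again for the shift, set against B3LYP-D3(BJ)/def2-SVP, ωB97X-D/6-311+G(d,p)//B3LYP-D3(BJ)/def2-SVP raises the barrier, counted from the reactant at its lowest located minimum, by 4.3 kcal/mol, both in electronic energy in the gas phase.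

One single point is still open. The same saddle point now carries a barrier of 51.4 kcal/mol in electronic energy above the reactant at its lowest located minimum at ωB97X-D/def2-TZVP//B3LYP-D3(BJ)/def2-SVP in the gas phase. The step as a whole comes with an 11.4 kcal/mol reaction energy in electronic energy between the separate, relaxed molecules of the two sides at ωB97X-D/def2-TZVP//B3LYP-D3(BJ)/def2-SVP in the gas phase. The final shift completes the series: set against B3LYP-D3(BJ)/def2-SVP, ωB97X-D/def2-TZVP//B3LYP-D3(BJ)/def2-SVP raises the barrier, counted from the reactant at its lowest located minimum, by 3.9 kcal/mol, both in electronic energy in the gas phase.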